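Two bonds have to be made in `Br[c:5]1[cH:6][cH:3]o[cH:4]1.C[N:7]=[O:8]>>C[N:7]1[C@@H:3]2O[C@@H:4]([C:5](Br)=[CH:6]2)[O:8]1`: C3-N7 and C4-O8.

The step drawn here, read from left to right, is a hetero-Diels-Alder reaction of a diene with a heterodienophile.

What are the two partners? The diene is `Br[c:5]1[cH:6][cH:3]o[cH:4]1`, a furan ring with bromine on C5; its ends, C3 and C4, each carry one hydrogen and flank the ring oxygen. The heterodienophile is `C[N:7]=[O:8]`, nitrosomethane, whose nitrogen N7 carries the methyl group and is double-bonded to O8.

Which bonds inside the partners change? C3-C6 and C5-C4 drop to single bonds, C6-C5 rises to a double bond, and N7-O8 drops to a single bond.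

What is new in the product? A six-membered ring of C3, N7, O8, C4, C5 and C6 stands there, bridged across C3 and C4 by the furan oxygen.

The two barriers are taken from the separated molecules; one level serves throughout, B3LYP-D3(BJ)/def2-SVP in the gas phase, for geometries and harmonic frequencies too; in this class two molecules meet at the saddle point.

The energy that vibrations keep at absolute zero, the zero-point energy, differs between starting point and saddle point: that difference is added to the electronic barrier.

This step's barrier is 16.0 kcal/mol in electronic energy and 17.8 kcal/mol with zero-point energy: a correction of +1.8 kcal/mol.

630 steps counted for the class: a median correction of +2.0 kcal/mol, four in five between +1.4 kcal/mol and +2.5 kcal/mol; this step's correction lies inside that range.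

The rule to carry over: electronic barrier plus 2.0 kcal/mol gives the barrier with zero-point energy, within 0.6 kcal/mol for at least four in five counted steps.

The rule's answer for this step is 18.0 kcal/mol, the calculated barrier 17.8 kcal/mol; they part by 0.2 kcal/mol: inside the margin. The transition state computed for this step is the exo one; the endo one lies lower in energy.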